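Two molecules on the page, and one would begin by asking which ends should join. I write the step down: `O=c1o[cH:2][cH:1][c:6](-c2ccccc2)[cH:3]1.CC(=O)[C:5]#[CH:9]>>CC(=O)[C:5]1=[CH:9][C@@H:2]2OC(=O)[C@H:3]1[C:6](c1ccccc1)=[CH:1]2`. As drawn, from left to right, this step is a Diels-Alder reaction of a 2-pyrone with an alkyne. Partner A is `O=c1[cH:3][c:6](-c2ccccc2)[cH:1][cH:2]o1`, which bears C1, C2, C3 and C6, and partner B is `[CH:9]#[C:5]C(C)=O`, which bears C5 and C9.

I read the drawing before anything else. C2 is bonded to the ring oxygen. C3 is bonded to the ring carbonyl carbon. C6 bears the phenyl group, and C1 carries a hydrogen between C2 and C6. C5 bears the acetyl group. C9 is the alkyne end with a hydrogen. Two bonds form: C3-C5 and C2-C9. C1-C2 and C3-C6 drop to single bonds, and C6-C1 rises to a double bond. In the product the lactone group bridges C2 and C3. The alkyne ends up as a ring double bond between C5 and C9.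

Now the forecaster's reasoning. The forecaster reasoned that C2, C1, C6 and C3 would act as a diene. It reasoned that C9, remote from the acetyl group, would be the electron-poor site. The forecaster argued, mistakenly, that the ring oxygen should push electron density onto C2, when that oxygen in fact enriches C1 and C3. It wrongly thought that C3 would be the poorer donor beside the carbonyl, though C3 is the more nucleophilic end of this diene. From this supposed polarity one would expect C2-C9 to be the shorter forming bond at the transition state and C3-C5 the longer one.

The height comes next. The forecaster judged that giving up the ring's delocalization would cost energy. It reasoned that a stiff alkyne would cost more. It expected the acetyl group and the supposed polar match to pay some of that back. The forecaster inferred its figure for the barrier from that balance.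

The position comes last. The forecaster pictured both forming bonds still long at the saddle point. It concluded that the transition state would be central.

I turn to the calculation and take one item at a time. The path runs in one stage. The saddle point carries a single imaginary frequency of 497i cm-1. I start with the bond to the alkyne end. The optimised structure has C2-C9 at 2.07 Å at the transition state. The forecast of 2.20 Å for C2-C9 was 0.13 Å too long, which counts as a hit.

Now the other new bond. The same structure has C3-C5 at 2.38 Å. The forecast of 2.42 Å for C3-C5 was 0.04 Å too long, which counts as a hit.

What does the climb cost? Unless something else is named, an energy here is an electronic energy at ωB97M-V/def2-TZVP on geometries from B3LYP-D3(BJ)/def2-SVP in the gas phase, and a barrier is counted from the separated molecules. I split the climb into its parts, one partner at a time, and then the contact between them. The 19.5 kcal/mol of electronic energy to distort partner A, the 12.1 kcal/mol of electronic energy to distort partner B and the electronic interaction energy of -17.7 kcal/mol between them add up to the barrier of 13.9 kcal/mol in electronic energy above the separated molecules at B3LYP-D3(BJ)/def2-SVP in the gas phase. I also want the orbitals in view. On the frontier orbitals, the gap from the HOMO of partner B to the LUMO of partner A at B3LYP-D3(BJ)/def2-SVP, 5.3 eV, is larger than the gap from the HOMO of partner A to the LUMO of partner B at B3LYP-D3(BJ)/def2-SVP, 4.7 eV. Then I look at the whole step, from one side of the arrow to the other. The step comes to a reaction energy of -45.0 kcal/mol in electronic energy between the separate, relaxed molecules of the two sides at ωB97M-V/def2-TZVP//B3LYP-D3(BJ)/def2-SVP in the gas phase. Now the barrier itself, method by method. The barrier in electronic energy above the separated molecules in the gas phase, always with the saddle point and the minima on both sides as optimised at B3LYP-D3(BJ)/def2-SVP, comes to 13.9 kcal/mol at B3LYP-D3(BJ)/def2-SVP, 22.8 kcal/mol at B3LYP/6-31G(d), 17.3 kcal/mol at B3LYP-D3(BJ)/def2-TZVP, 17.9 kcal/mol at M06-2X/6-311+G(d,p) and 18.8 kcal/mol at ωB97M-V/def2-TZVP. The blind forecast of 26.0 kcal/mol for the barrier in electronic energy above the separated molecules at ωB97M-V/def2-TZVP//B3LYP-D3(BJ)/def2-SVP in the gas phase was 7.2 kcal/mol too high.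

One question remains. How far have the bonds come at the saddle point? Bond orders are Wiberg bond orders in the IAO basis and charges are IAO charges, at B3LYP-D3(BJ)/def2-SVP. The calculation shows C2-C9 with a bond order of 0.41 at the transition state and C3-C5 with a bond order of 0.26. Inside the ring it shows C6-C1 with a bond order of 1.40 and C3-C6 with a bond order of 1.37. I check the charge as well. Partner A has given up 0.06 e of charge at the transition state, and partner B has taken up 0.06 e of charge at the transition state. Now I put the new bonds on a common scale. C2-C9 stands at 41% of its change in bond order at the transition state, and C3-C5 stands at 26% of its change in bond order. The two forming bonds have made 34% of their change in bond order on average. The pair comes with a synchronicity of 0.78 at the transition state. On the place of the saddle point along the path: the blind forecast that the transition state would be central does not hold: this is an early transition state.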